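What could the forecaster see, and what could it not? It was shown the step `n1ccc(-c2cc3[C:3]([O:8][CH2:1][CH:2]=[CH2:4])=[CH:7]CC4(CCCCC4)c3s2)cc1>>[CH2:1]=[CH:2][CH2:4][C@H:7]1CC2(c3c(cc(s3)-c3ccncc3)[C:3]1=[O:8])CCCCC2` and the bonds that change, and it was shown no number from the calculation.

The change drawn is a Claisen shift of an allyl enol ether.

Read from the drawing, C4-C7 forms and C1-O8 breaks. C3-C7 becomes single and O8-C3 rises to a double bond. C2-C1 becomes a double bond and C4-C2 becomes single. What has to be known, then? How high does the barrier lie, and how long are C4-C7 and C1-O8 at the saddle point?

The forecaster reasoned from the barrier of the parent allyl vinyl ether. It expected the thienyl ring on C3 to stabilise the developing oxyallyl-type fragment and to weaken the carbon-oxygen bond, and that would lower the barrier. The forecaster thought the spiro cyclohexane too distant from C7 to add much. Folding the allyl group from an extended reactant should cost a little, and the pyridyl group should matter little. The forecaster concluded that the barrier should lie somewhat below the parent's.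

For the geometry, the forecaster pictured two allyl-like fragments, with bond breaking running ahead of bond making. It expected C1-O8 to be stretched slightly beyond the parent's value because of the stabilisation by the aryl ring, and it expected C4-C7 to be long.

Now the energies. Values are gas-phase electronic energy, measured from the minimum at the start of the path. A neural network potential named OrbMol v2 gave both geometries and energies.

How do reactant and product compare? The calculation yields a reaction energy of -20.1 kcal/mol, from start to end of the path. And what stands between them? The step has to clear a 28.6 kcal/mol barrier. The blind guess of 28.0 kcal/mol for the barrier lay 0.6 kcal/mol too low. One starting conformer lies behind the barrier.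

What of the bonds whose order shifts? GFN2-xTB supplied the Wiberg bond orders. Here the computation yields C3-C7 with a bond order of 1.42 at the saddle and O8-C3 with a bond order of 1.31. Beside them stand C2-C1 with a bond order of 1.33 and C4-C2 with a bond order of 1.55.

What, then, of the new bond? The product has a C4-C7 length of 1.54 Å at the product end. Next comes C4-C7 with a bond order of 0.34 in the transition state, with a C4-C7 distance of 2.19 Å in the transition structure. The guess of 2.30 Å for C4-C7 came out 0.11 Å too long.

And the bond that breaks? The reactant has a C1-O8 length of 1.43 Å in the path's first minimum. Next comes C1-O8 with a bond order of 0.52 at the saddle point, with C1-O8 of length 1.83 Å in the transition state. The forecast of 2.00 Å for C1-O8 came out 0.17 Å too long. The potential was trained to match ωB97M-V in def2-TZVPD. To agree with DFT on similar steps, the energy of the saddle point was lowered by three tenths of a kcal/mol.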